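`C/[N+:4]([CH2-:8])=[CH:6]/[C:2](C)=[O:3].CC(C)[C:1]#[CH:7]>>CC(C)[C:1]1=[CH:7][CH2:8][N:4](C)[C@@H:6]1[C:2](C)=[O:3]`

`C/[N+:4]([CH2-:8])=[CH:6]/C.CC(C)[C:1]#[CH:7]>>CC(C)[C:1]1=[CH:7][CH2:8][N:4](C)[C@H:6]1C`

The pair shown is made of two reactions of a single class: each time, from left to right as drawn, a 1,3-dipolar cycloaddition of an azomethine ylide to an alkyne.

One group separates these two: C6 of the acetyl member bears an acetyl group, with its carbonyl carbon C2 and oxygen O3, and C6 of the methyl member bears a methyl group. On the left-hand side of each reaction stand two molecules. One is the ylide: N4 carries a methyl group and a formal positive charge, with a double bond to C6 and a single bond to C8, and C8 is a methylene end with a formal negative charge. The other is the alkyne, with an isopropyl group on C1 and a hydrogen on C7. On the right-hand side stands one molecule with no formal charges, built on a five-membered ring of C1, C7, C8, N4 and C6. Two bonds are new there in both members: C6-C1 and C8-C7. The triple bond C1-C7 of the left-hand side is a double bond on the right-hand side, and the double bond C6-N4 is a single bond. No pair of bonded atoms is parted. The changed group stands directly on C6, an atom whose bonds change. On the right-hand side, C6 is the ring carbon bonded to N4 and C1.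

Structures are not part of the comparison: reactants and products are those optimised at B3LYP-D3(BJ)/def2-SVP for both levels; the reaction energies compared are electronic ones, for the gas phase; either member's reaction energy is a difference between the separate, relaxed molecules of the two sides: right-hand side less left-hand side; two reaction energies within 1.0 kcal/mol of each other are too close to call; otherwise the more negative one is named as the lower.

Taken at B3LYP-D3(BJ)/def2-SVP, the reaction energy is -69.8 kcal/mol in the acetyl member's case and -83.5 kcal/mol in the methyl member's; the two differ by 13.7 kcal/mol, with the methyl member the lower.

The acetyl member's reaction energy at B3LYP-D3(BJ)/def2-TZVP amounts to -61.3 kcal/mol, the methyl member's to -75.3 kcal/mol, so that the methyl member lies 14.0 kcal/mol lower.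

Subtracting the acetyl member's reaction energy from the methyl member's gives the energy of a formal exchange: the methyl member's reaction forwards, the acetyl member's backwards.

The shifts from B3LYP-D3(BJ)/def2-SVP to B3LYP-D3(BJ)/def2-TZVP are +8.5 kcal/mol (the acetyl member) and +8.2 kcal/mol (the methyl member); with its sign, the difference is -13.7 kcal/mol before and -14.0 kcal/mol after the change, 0.3 kcal/mol apart.

In this class, where 876 pairs of 582 reactions are counted, a pair's difference changes by a median of 0.4 kcal/mol, against 7.4 kcal/mol for a reaction energy alone, both as sizes; in eight pairs out of ten the change is 0.9 kcal/mol or less; for the 763 pairs that can be ranked at B3LYP-D3(BJ)/def2-SVP, the ranking at B3LYP-D3(BJ)/def2-TZVP is the same in 738, reversed in none and too close to call in 25; this pair was itself counted for the class.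

On a further pair from this class, no correction is applied: the difference at B3LYP-D3(BJ)/def2-SVP is taken over at B3LYP-D3(BJ)/def2-TZVP, and eight times out of ten that misses by 0.9 kcal/mol or less; the ranking is kept in 738 of 763 ranked pairs; one reaction energy alone shifts by 7.4 kcal/mol in the median, at least double the 0.4 kcal/mol of a difference; the 0.9 kcal/mol reflects how the differences scatter, not how accurate either level is.

This pair's own difference changes by 0.3 kcal/mol between the two settings, within the rule's 0.9 kcal/mol; and the methyl member keeps the lower reaction energy from B3LYP-D3(BJ)/def2-SVP to B3LYP-D3(BJ)/def2-TZVP.

How often such an estimate holds was counted on some computed cases of the class; for further cases it may hold less often.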